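`C[CH:3]=[CH2:8].N#Cc1cccc([C:9](=[O:1])[O:2][OH:10])c1>>C[C@H:3]1[CH2:8][O:10]1.N#Cc1cccc([C:9]([OH:1])=[O:2])c1`

`FC(F)(F)C(F)(F)[CH:3]=[CH2:8].N#Cc1cccc([C:9](=[O:1])[O:2][OH:10])c1>>FC(F)(F)C(F)(F)[C@H:3]1[CH2:8][O:10]1.N#Cc1cccc([C:9]([OH:1])=[O:2])c1`

As drawn, from left to right, either reaction is an epoxidation of an alkene by a peracid (the Prilezhaev reaction).

Same in the methyl member and the pentafluoroethyl member: the oxidant, a peracid on a benzene ring, with a cyano group meta to the ring position that carries C9. Its reacting end runs from C9 through O2 and O10 to H10, and O1 is the carbonyl oxygen on C9. The other partner in each case is a terminal alkene, with a double bond between C3 and C8. C8 is a methylene end; C3 carries one hydrogen and the varied group.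

Bond changes, the same for both. O10 ends up on both alkene carbons: C8-O10 forms and C3-O10 forms, and C8-C3 drops to a single bond. O10-O2 breaks and O10-H10 breaks, while H10-O1 forms. At the peracid carbon, C9-O1 drops to a single bond and O2-C9 rises to a double bond.

The one change between members is the group on C3: a methyl group in the methyl member; in the pentafluoroethyl member, a pentafluoroethyl group, bonded through its difluorinated carbon, with a trifluoromethyl group as its other end. Note for later: this group sits directly on a reacting atom, the one that gains C3-O10.

Products: each member gives an epoxide, a three-membered ring of two carbons and one oxygen, with the varied group on one ring carbon. The second product is the same in both, a carboxylic acid with the cyano group still on the benzene ring.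

A gap is called only where it is larger than 1.0 kcal/mol; both media are asked on one set of geometries, optimised in the gas phase; for either member a barrier is the height above the separated molecules; the kind of energy and the level stay the same throughout: electronic energy, at B3LYP-D3(BJ)/def2-SVP.

The methyl member comes to a barrier of 10.7 kcal/mol in the gas phase, the pentafluoroethyl member to one of 15.7 kcal/mol: the two lie 5.0 kcal/mol apart, and the methyl member has the lower barrier.

For the methyl member the barrier in a conductor-like polarizable continuum model of acetonitrile is 8.7 kcal/mol, for the pentafluoroethyl member it is 14.4 kcal/mol; the methyl member's is the lower by 5.7 kcal/mol.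

Going from the gas phase to the conductor-like model of acetonitrile, the barrier of the methyl member moves by -2.0 kcal/mol, that of the pentafluoroethyl member by -1.3 kcal/mol; the gap between the two, counted as the pentafluoroethyl member's barrier less the methyl member's, changes from +5.0 kcal/mol to +5.7 kcal/mol, by 0.7 kcal/mol.

With 539 pairs of 397 reactions of this class counted, a barrier's move has a median size of 1.7 kcal/mol, a gap's move one of 0.5 kcal/mol, and eight of ten gaps move by no more than 1.3 kcal/mol; where the gap is called in the gas phase, in 380 pairs, the order holds in the conductor-like model of acetonitrile in 320, turns in 3 and is too close to call in 57; this pair is among those counted.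

Where a further pair of the class comes in, what the gap is in the gas phase serves as the estimate in the conductor-like model of acetonitrile, and 1.3 kcal/mol is what eight of ten keep within; a single barrier is another matter: its median move, 1.7 kcal/mol, is at least twice the gap's, 0.5 kcal/mol; these numbers leave aside how near the continuum model comes to the truth.

With 0.7 kcal/mol, the move of this pair's gap lies within the 1.3 kcal/mol that eight of ten keep; the pair's order holds: the methyl member has the lower barrier in the gas phase and in the conductor-like model of acetonitrile.

How often such an estimate holds was counted on some computed cases of the class; for further cases it may hold less often.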